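`C[C:1](=[N:9][CH2:7][CH2:5]C)[CH3:2]`

Take the ring of six atoms at the transition state, C1, C2, H2, C5, C7 and N9, and hold it in mind while you read the step: `C[C:1](=[N:9][CH2:7][CH2:5]C)[CH3:2]>>C[C:1]([N:9]=[CH2:7])=[CH2:2].C[CH3:5]`.

What do you see on the left? C1 carries a methyl group, the methyl carbon C2 and a double bond to N9. N9 is joined to C7, and C7 to C5, which ends in a further methyl group. What has to happen to reach the right side? H2 has to travel from C2 to C5: C5-H2 forms and C2-H2 breaks. C7-C5 breaks as well, and ethane departs. Around the rest of the ring, C2-C1 rises to a double bond, C1-N9 drops to a single bond and C7-N9 rises to a double bond.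

The structures of the saddle point and of the minima on both sides were optimised at B3LYP-D3(BJ)/def2-SVP, and every other level here is a single point on those geometries. What stays open? How high is the barrier at each level, and how far does the number differ from level to level?

What follows is electronic energy at B3LYP-D3(BJ)/def2-SVP in the gas phase wherever nothing else is named, with each barrier counted from the minimum at the reactant end of the path. You begin with a 73.6 kcal/mol barrier in electronic energy above the minimum at the reactant end of the path at B3LYP-D3(BJ)/def2-SVP in the gas phase. What comes from the first single point? You get a 78.0 kcal/mol barrier in electronic energy above the minimum at the reactant end of the path at M06-2X/def2-TZVP//B3LYP-D3(BJ)/def2-SVP in the gas phase. And from the second? The calculation returns a 79.5 kcal/mol barrier in electronic energy above the minimum at the reactant end of the path at ωB97M-V/def2-TZVP//B3LYP-D3(BJ)/def2-SVP in the gas phase.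

Now turn to the two ends of the path. What reaction energy goes with this step? You begin again with a 23.0 kcal/mol reaction energy in electronic energy between the minima at the two ends of the path at B3LYP-D3(BJ)/def2-SVP in the gas phase. The first single point brings a 23.3 kcal/mol reaction energy in electronic energy between the minima at the two ends of the path at M06-2X/def2-TZVP//B3LYP-D3(BJ)/def2-SVP in the gas phase. The second brings a 23.5 kcal/mol reaction energy in electronic energy between the minima at the two ends of the path at ωB97M-V/def2-TZVP//B3LYP-D3(BJ)/def2-SVP in the gas phase.

Now set each barrier beside the one from the geometry's own level, in the same order. Going from B3LYP-D3(BJ)/def2-SVP to M06-2X/def2-TZVP//B3LYP-D3(BJ)/def2-SVP, in electronic energy in the gas phase, raises the barrier, counted from the minimum at the reactant end of the path, by 4.4 kcal/mol. Going from B3LYP-D3(BJ)/def2-SVP to ωB97M-V/def2-TZVP//B3LYP-D3(BJ)/def2-SVP, in electronic energy in the gas phase, raises the barrier, counted from the minimum at the reactant end of the path, by 5.9 kcal/mol.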